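`c1ccc(-[c:1]2[cH:3][cH:9]o[cH:6]2)cc1.c1coc([CH:8]=[O:2])n1`

What does changing the group on C8 of the aldehyde, from oxazol-2-yl to difluoromethyl, do to the barrier and the transition state of its cycloaddition with a phenyl-bearing furan?

The furan `c1ccc(-[c:1]2[cH:3][cH:9]o[cH:6]2)cc1` carries a phenyl group on C1, next to the reacting carbon C6, while the other reacting carbon, C9, carries hydrogen. The aldehydes `c1coc([CH:8]=[O:2])n1` and `FC(F)[CH:8]=[O:2]` carry the oxazol-2-yl group and the difluoromethyl group directly on C8, the reacting carbonyl carbon. The oxazol-2-yl member reacts as `c1ccc(-[c:1]2[cH:3][cH:9]o[cH:6]2)cc1.c1coc([CH:8]=[O:2])n1>>c1ccc([C:1]2=[CH:3][C@@H:9]3O[C@H:6]2[C@H:8](c2ncco2)[O:2]3)cc1`, and the difluoromethyl member reacts in the same way, with the same labels. Two bonds form, C6-C8 and C9-O2. The changed group stands on C8, an atom that gains a bond. C8-O2, C1-C6 and C3-C9 drop to single bonds and C1-C3 rises to a double bond.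

The forecaster reasoned that whatever makes C8 more electrophilic should lower the barrier. It expected the two fluorines to pull electron density from the carbonyl inductively and to make C8 strongly electrophilic. The oxazol-2-yl group should also withdraw density, but the forecaster thought that its conjugation would stabilise the planar aldehyde. The forecaster expected that stabilisation to be forfeited as C8 turns tetrahedral. The forecaster concluded that the difluoromethyl aldehyde would have the lower barrier, and that the other member would lie above it by a definite gap.

Energies are given in electronic energy at ωB97M-V/def2-TZVP//B3LYP-D3(BJ)/def2-SVP in the gas phase and a barrier is counted from the separated molecules, unless something else is named. The blind forecast that the difluoromethyl member would have the lower barrier holds: the barrier in electronic energy above the separated molecules at ωB97M-V/def2-TZVP//B3LYP-D3(BJ)/def2-SVP in the gas phase for the difluoromethyl member, 15.2 kcal/mol, is lower than that for the oxazol-2-yl member, 17.5 kcal/mol. As to the size of the gap, the blind forecast of 3.0 kcal/mol for the gap by which the difluoromethyl member would lie below the other, both barriers taken in electronic energy above the separated molecules at ωB97M-V/def2-TZVP//B3LYP-D3(BJ)/def2-SVP in the gas phase, came out 0.7 kcal/mol too large, which counts as a hit. In the calculation, the barrier in electronic energy above the separated molecules at ωB97M-V/def2-TZVP//B3LYP-D3(BJ)/def2-SVP in the gas phase of the oxazol-2-yl member lies 2.3 kcal/mol above that of the difluoromethyl member.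

At the transition state of each member the reacting atoms form a ring of six atoms, in the endo arrangement. The inspection begins at C8, the atom that carries the change. C6-C8 at the transition state of the difluoromethyl member, 1.83 Å, is shorter than that bond at the transition state of the oxazol-2-yl member, 1.87 Å. Then comes the bond at the carbonyl oxygen: C9-O2 at the transition state of the difluoromethyl member, 2.08 Å, is longer than that bond at the transition state of the oxazol-2-yl member, 1.97 Å.

The next question is how far the bonds have come, and for this the bond orders are of Wiberg's kind, in the IAO basis, at B3LYP-D3(BJ)/def2-SVP. The mean share of their change in bond order that the two forming bonds have made at the transition state of the difluoromethyl member, 51%, and that at the transition state of the oxazol-2-yl member, 54%, are about the same. Within each member, C6-C8 is further along than C9-O2 at the transition state of the difluoromethyl member, and at the transition state of the oxazol-2-yl member, C9-O2 is less advanced than C6-C8. The evenness of the two bonds has its own measure: the synchronicity at the transition state of the difluoromethyl member, 0.71, is smaller than that at the transition state of the oxazol-2-yl member, 0.81. Along the path, the transition state is central in both members. For the end of the step, the reaction energy in electronic energy between the separate, relaxed molecules of the two sides at ωB97M-V/def2-TZVP//B3LYP-D3(BJ)/def2-SVP in the gas phase for the oxazol-2-yl member, -2.7 kcal/mol, is higher than that for the difluoromethyl member, -6.9 kcal/mol.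

Which distance at the transition state goes along with the barrier in this pair?

In this pair the lower barrier in electronic energy above the separated molecules at ωB97M-V/def2-TZVP//B3LYP-D3(BJ)/def2-SVP in the gas phase goes with the longer C9-O2 distance at the transition state.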